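In `O=C(c1cccc([C:2]#[N+:9][S-:6])c1)C(F)(F)F.[CH:4]#[CH:1]>>O=C(c1cccc(-[c:2]2[n:9][s:6][cH:1][cH:4]2)c1)C(F)(F)F`, the reacting carbon C2 is bonded directly to a benzene ring, and a trifluoroacetyl group stands meta to it on that ring, while each reacting carbon of the partner carries one hydrogen and nothing else. The step drawn here, read from left to right, is a 1,3-dipolar cycloaddition of a nitrile sulfide to an alkyne.

One reactant, `O=C(c1cccc([C:2]#[N+:9][S-:6])c1)C(F)(F)F`, is a benzene ring with two substituents. The trifluoroacetyl group consists of a carbonyl carbon, bonded to the ring and to oxygen, and a further carbon bearing three fluorines. None of its bonds is among those that change in this step. The other substituent is the nitrile sulfide, a three-atom unit in which C2, N9 and S6 stand in that order. C2 bears the benzene ring and is drawn with a triple bond to N9. N9 carries a formal positive charge and is bonded to S6. S6 stands at the end of the unit, carries a formal negative charge and bears no further group. The other reactant, `[CH:4]#[CH:1]`, is acetylene: C1 and C4 are joined by a triple bond, and each bears one hydrogen.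

Two bonds form. C2-C4 joins the carbon end of the nitrile sulfide to one carbon of the alkyne, and S6-C1 joins the sulfur end to the other. No bond breaks. The product, `O=C(c1cccc(-[c:2]2[cH:4][cH:1][s:6][n:9]2)c1)C(F)(F)F`, holds a new five-membered isothiazole ring made up of C2, C4, C1, S6 and N9, with no formal charges on N9 or S6. In it, C2 bears the benzene ring, and C4 and C1 each bear their hydrogen.

On geometries from B3LYP-D3(BJ)/def2-SVP throughout: electronic energies in the gas phase, with barriers from the separated molecules. This step's barrier is 5.5 kcal/mol at B3LYP-D3(BJ)/def2-SVP and 7.6 kcal/mol at B3LYP-D3(BJ)/def2-TZVP: it moves by +2.1 kcal/mol. The class's own record, 298 steps computed alike: a median move of +2.4 kcal/mol, eight of ten from +1.8 kcal/mol to +3.4 kcal/mol: this step lies inside that span. The barrier at B3LYP-D3(BJ)/def2-SVP with the class's median added came within 1.0 kcal/mol of the barrier at B3LYP-D3(BJ)/def2-TZVP in eight of ten or more of these steps: allow for as much on a next step of the class. This step's own sum, 7.9 kcal/mol, misses its barrier at B3LYP-D3(BJ)/def2-TZVP by 0.3 kcal/mol: within the allowance.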